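Which groups sit on or next to the reacting atoms of `C=C(N)[N:3](O)[CH2:4][CH2:6]C>>[H]/[C-:4]=[N+:3](\O)C(=C)N.C[CH3:6]`? N3 carries a hydroxyl group and a vinyl carbon, and that vinyl carbon bears an amino group and a terminal methylene. The third neighbour of N3 is C4, the start of a propyl chain.

In this step a carbon-hydrogen bond forms, a carbon-carbon bond breaks, a carbon-hydrogen bond breaks and a carbon-nitrogen single bond becomes a double bond; the steps of its class, steps that start from one molecule, taken from two public data sets and computed anew, all share this pattern of bonds between the same elements. Membership goes by the changing bonds and by which of them share an atom, not by what else the molecule bears; the largest member has 10 non-hydrogen atoms.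

What stands at the two carbons of the chain? C4 holds H4 and one further hydrogen. C6, its neighbour, holds two hydrogens and the terminal methyl group. The reactant `C=C(N)N(O)CCC` is a single open-chain molecule, drawn neutral.

Which bonds change between the named atoms? C4-C6 breaks and C4-H4 breaks. The new bond C6-H4 forms, so H4 has changed its carbon. C4-N3 rises to a double bond.

What do the reacting atoms form at the saddle point? C4, C6 and H4 form a three-membered ring there, and N3 lies outside it.

What is new in the products? There are two molecules where there was one. In `[H]/[C-:4]=[N+:3](\O)C(=C)N`, N3 has a formal positive charge, and C4 has a formal negative charge and bears one hydrogen. The other product, `C[CH3:6]`, is ethane, with C6 bearing the former H4 in place of its bond to C4.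

The two barriers are taken from the minimum at the reactant end of the path; one level serves throughout, B3LYP-D3(BJ)/def2-SVP, for geometries and harmonic frequencies too; free energies are for an ideal gas at 1 atm, 298.15 K; in this class one molecule passes through the saddle point. Three terms lead from the electronic barrier to the free energy of activation: zero-point energy, thermal enthalpy, and minus the temperature times the entropy, each as a change. The electronic barrier of this step, 73.7 kcal/mol, becomes 66.9 kcal/mol in free energy: the correction amounts to -6.8 kcal/mol. The class is counted over 89 steps: their median correction is -5.5 kcal/mol, and four in five of them fall between -6.4 kcal/mol and -4.3 kcal/mol; the step told here lies under that range. Taking 5.5 kcal/mol off the electronic barrier of each of these steps gave the one in free energy to within 1.2 kcal/mol in at least four cases in five: the margin to keep. 73.7 kcal/mol less 5.5 kcal/mol leaves 68.2 kcal/mol; computed: 66.9 kcal/mol; the gap, 1.3 kcal/mol, lies outside the margin.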